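How high is the barrier of this step, what does its transition state look like, and how close can someone come from the structures alone?

Good question, and the fair place to begin is with what the forecaster had in hand. It could see the drawn structures, the bonds that change, the level of theory and the medium; it could see no number from the calculation, no energy, no length and no bond order. So let us look at the same drawing. The reaction is `CCC[C:1]#[N+:4][S-:3].c1cc([CH:2]=[CH2:9])co1>>CCC[C:1]1=[N:4][S:3][CH2:9][C@@H:2]1c1ccoc1`. As drawn, from left to right, this step is a 1,3-dipolar cycloaddition of a nitrile sulfide to an alkene. Partner A is `CCC[C:1]#[N+:4][S-:3]`, which bears C1, S3 and N4, and partner B is `[CH2:9]=[CH:2]c1ccoc1`, which bears C2 and C9.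

Read the drawing atom by atom. In partner A, C1 carries the propyl chain and is joined by a triple bond to N4, which bears the positive charge, and N4 is joined to S3, which bears the negative charge. In partner B the vinyl group hangs on the furan ring: C2 is the inner carbon attached to the ring, and C9 is the terminal methylene end. Two bonds form, C1-C2 and S3-C9, so a ring of five atoms closes, made of C1, C2, C9, S3 and N4. In the same step C1-N4 drops to a double bond and C2-C9 drops to a single bond. The furan ring ends up as a substituent on C2, and the propyl chain stays on C1.

Here is how the forecaster thought it through. It reasoned that the furyl ring would stabilise the charge developing at C2 and would keep the barrier in check. It expected some cost as the vinyl group twisted out of conjugation with the ring. The propyl chain on C1 should add a small cost of its own. Organising two partners out of a loosely bound complex should add a further entropic penalty. The forecaster reasoned that S3-C9 would stay the longer contact because a sulfur-carbon bond would be intrinsically long. The forecaster pictured a central transition state.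

Now we open the calculation, and we stay at the saddle point for the moment. Take the contact between the nitrile carbon and the inner vinyl carbon: the optimised structure has C1-C2 at 2.24 Å at the transition state, and the forecast of 2.25 Å for C1-C2 was 0.01 Å too long, which counts as a hit. At the other end of the forming ring the computed contact is S3-C9 at 2.62 Å. The forecast of 2.45 Å for S3-C9 was 0.17 Å too short. The same two bonds finish the path with C1-C2 at 1.54 Å at the product end of the path and S3-C9 at 1.85 Å.

Lengths alone give no measure of progress, so we need a second gauge. For that gauge, charges are IAO charges and bond orders are Wiberg bond orders in the IAO basis, at B3LYP-D3(BJ)/def2-SVP. The forming pair shows a C1-C2 bond order of 0.28 at the transition state and an S3-C9 bond order of 0.32. The two bonds drawn as multiple bonds in the partners show a C1-N4 bond order of 2.18 and a C2-C9 bond order of 1.57. C1-C2 stands at 30% of its change in bond order, and S3-C9 stands at 33% of its change in bond order. The two forming bonds have made 31% of their change in bond order on average. The blind forecast that the transition state would be central does not hold: this is an early transition state. At the transition state, S3-C9 and C1-C2 are about equally far along, and the path has a single stage.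

What passes between the two molecules on the way there? Partner A has given up 0.05 e of charge at the transition state, and partner B has taken up 0.05 e of charge at the transition state. The atom S3 carries -0.15 e on S3 at the reactant end of the path and then 0.02 e on S3 at the transition state. Between the partners the frontier orbitals offer two pairings, and the gap from the HOMO of partner A to the LUMO of partner B at B3LYP-D3(BJ)/def2-SVP, 5.1 eV, is smaller than the gap from the HOMO of partner B to the LUMO of partner A at B3LYP-D3(BJ)/def2-SVP, 5.9 eV.

That leaves the energies, and the level is ωB97M-V/def2-TZVP//B3LYP-D3(BJ)/def2-SVP in the gas phase and the energies are given in free energy (harmonic, 1 M), unless something else is named; a barrier is counted from the complex of the two partners. For the whole step the calculation has a reaction energy of -35.0 kcal/mol in free energy (harmonic, 1 M) between the minima at the two ends of the path at ωB97M-V/def2-TZVP//B3LYP-D3(BJ)/def2-SVP in the gas phase. Now take the saddle point apart into its two partners: the 16.6 kcal/mol of electronic energy to distort partner A, the 6.0 kcal/mol of electronic energy to distort partner B and the electronic interaction energy of -20.3 kcal/mol between them add up to the barrier of 2.3 kcal/mol in electronic energy above the separated molecules at B3LYP-D3(BJ)/def2-SVP in the gas phase. Your opening question, the height of the climb, is answered by an 18.3 kcal/mol barrier in free energy (harmonic, 1 M) above the complex of the two partners at ωB97M-V/def2-TZVP//B3LYP-D3(BJ)/def2-SVP in the gas phase. The blind forecast of 21.0 kcal/mol for the barrier in free energy (harmonic, 1 M) above the complex of the two partners at ωB97M-V/def2-TZVP//B3LYP-D3(BJ)/def2-SVP in the gas phase was 2.7 kcal/mol too high.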